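Look at the two drawings with me before you touch any number. Both reactions use the same alkene, `N#C/[CH:8]=[CH:1]/C#N`, with one cyano group on C8 and one on C1. The methyl member brings the diene `[CH2:3]=[CH:6]/[CH:4]=[CH:2]/C`, and the trifluoromethyl member brings the diene `[CH2:3]=[CH:6]/[CH:4]=[CH:2]/C(F)(F)F`. Where does the varied group sit? On C2, an end of the diene, and that is an atom that gains a bond. Two new bonds form in each reaction: C2-C1 at one end of the diene and C3-C8 at the other. C6-C4 rises to a double bond, while C3-C6, C4-C2 and C8-C1 drop to single bonds. The product in both members is a six-membered ring, and the group on C2 is the one thing that differs between them.

What would you predict from the structures alone? The forecaster reasoned that methyl was a weak donor that would raise the diene's occupied orbital and speed up a normal-demand cycloaddition. Trifluoromethyl was expected to act as a strong inductive acceptor, lowering that orbital and widening the frontier gap to an electron-poor alkene. The forecaster expected the methyl member to have the lower barrier, with that electronic mismatch as the main part of the gap.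

Barriers are counted from the separated molecules; unless something else is named they are given in electronic energy, in the gas phase, at ωB97M-V/def2-TZVP//B3LYP-D3(BJ)/def2-SVP. On the direction of the effect, the blind forecast that the methyl member would have the lower barrier holds: the barrier in electronic energy above the separated molecules at ωB97M-V/def2-TZVP//B3LYP-D3(BJ)/def2-SVP in the gas phase for the trifluoromethyl member, 18.5 kcal/mol, is higher than that for the methyl member, 14.6 kcal/mol. The blind forecast of 3.5 kcal/mol for the gap by which the methyl member would lie below the other, both barriers taken in electronic energy above the separated molecules at ωB97M-V/def2-TZVP//B3LYP-D3(BJ)/def2-SVP in the gas phase, came out 0.4 kcal/mol too small, which counts as a hit. Swap the methyl group for the trifluoromethyl group and you find that the barrier in electronic energy above the separated molecules at ωB97M-V/def2-TZVP//B3LYP-D3(BJ)/def2-SVP in the gas phase of the trifluoromethyl member lies 3.9 kcal/mol above that of the methyl member.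

Now go to the transition states and take the bonds one at a time. The group stands on C2. The next bond to ask about is C2-C1. How long is it in each member? C2-C1 at the transition state of the trifluoromethyl member, 2.32 Å, is shorter than that bond at the transition state of the methyl member, 2.36 Å. And what about the bond at the opposite end of the diene? Set the two forming bonds side by side within each member: C2-C1 at the transition state of the methyl member, 2.36 Å, is longer than C3-C8, 2.16 Å, and C2-C1 at the transition state of the trifluoromethyl member, 2.32 Å, is longer than C3-C8, 2.18 Å.

How far has each bond come? The bond orders are of Wiberg's kind, in the IAO basis, at B3LYP-D3(BJ)/def2-SVP. The two members are about the same in the C3-C8 distance, the share of its change in bond order that C3-C8 has made and the share of its change in bond order that C2-C1 has made, all at the transition state. And where on the path do you find these saddle points? The transition state is early in both members.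

Where does the step end? The reaction energy in electronic energy between the separate, relaxed molecules of the two sides at ωB97M-V/def2-TZVP//B3LYP-D3(BJ)/def2-SVP in the gas phase for the trifluoromethyl member, -45.3 kcal/mol, is higher than that for the methyl member, -47.2 kcal/mol. Finally, go back to the barriers: the barrier in electronic energy above the separated molecules at B3LYP-D3(BJ)/def2-SVP in the gas phase for the methyl member, 9.2 kcal/mol, is lower than that for the trifluoromethyl member, 12.3 kcal/mol.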